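A blind forecast of this step rested on the drawn structures and the list of changing bonds; it had no energy, no length and no bond order from the calculation. The reaction as drawn is `COC(/C=C/C1=CC[C@@H]2C(C)(C)CCC[C@@]2(C)[C@@H]1[CH:8]=[O:6])=O.[C@H]1([C:7]([OH:10])=O)[N:11](/[CH:2]=[CH:1]/C)CCC1>>O=C(/C=C/C1=CC[C@@H]2C(C)(CCC[C@]2([C@@H]1[C@H:8]([OH:6])[C@@H:1](C)/[CH:2]=[N+:11]1\[C@@H](CCC1)[C:7]([O-:10])=O)C)C)OC`. The drawing shows an addition of a proline enamine to an aldehyde. The left side holds two molecules, the substrate `C(/C(=O)OC)=C\C1[C@@H]([CH:8]=[O:6])[C@]2([C@@H](C(C)(C)CCC2)CC=1)C` and the propanal proline enamine `[OH:10][C:7]([C@@H]1CCC[N:11]1/[CH:2]=[CH:1]/C)=O`. In the substrate, C8 is the aldehyde carbon, double-bonded to O6. In the enamine, C1 and C2 share a carbon-carbon double bond, C1 bears the methyl group and C2 bears N11. The ring on N11 carries the carboxylic acid group, with C7 as its carbon and H10 on O10. Two bonds form, C8-C1 and O6-H10, and one breaks, H10-O10. On the right side stands a single molecule, in which C2-C1 and C8-O6 drop to single bonds and N11-C2 becomes double. There N11 bears a positive charge, O10 bears a negative charge in a carboxylate group, and O6 and H10 make up a hydroxyl group on C8.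

The forecaster pictured C1 attacking C8 while the acid group would deliver H10 to O6. The forecaster reasoned that charge would separate in this step, so C8-C1 should sit fairly late at the transition state. The forecaster argued that O6 would become strongly basic as the carbon-carbon bond formed, and H10 should be well stretched away from O10 toward O6. It reasoned that the carboxylate should be stabilised only by keeping that proton shared. On the energy, the forecaster reasoned that contact between the two partners should offset much of the intrinsic electronic barrier. It judged that joining two molecules into one should carry its own free-energy cost. It judged that the decalin framework around C8 and the methyl group on C1 should add further cost.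

Behind coordinates and energies stands a neural network potential named OrbMol v2. The measure is gas-phase free energy (low modes treated after Grimme, 298 K, 1 atm), from the isolated molecules, unless noted. For the step as drawn the computation finds a barrier that comes to 23.5 kcal/mol. The blind guess of 23.0 kcal/mol for the barrier came out 0.5 kcal/mol too low. The balance between the two sides is an 11.5 kcal/mol reaction energy between the separate, relaxed molecules of the two sides. The barrier comes from one initial conformer.

The geometry comes next, beginning with the carbon-carbon bond. In the reactants C8 and C1 belong to separate molecules. The computed saddle point shows C8-C1 of length 1.98 Å at the transition state. The forecast of 2.00 Å for C8-C1 proved 0.02 Å too long. In the product this bond comes to a C8-C1 distance of 1.58 Å at the path's product end.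

Bond orders are Wiberg's, computed with GFN2-xTB. At the saddle point the two carbons share a bond order of 0.44 for C8-C1 at the saddle, and the aldehyde carbon-oxygen bond shows a bond order of 1.40 for C8-O6. The enamine atoms carry a bond order of 1.34 for C2-C1 and a bond order of 1.45 for N11-C2. Within the acid group the computed structure has a bond order of 1.28 for O10-C7.

The transferring proton is the remaining question. Toward O6 the transition state shows a bond order of 0.27 for O6-H10 and an O6-H10 distance of 1.34 Å at the saddle, and the product has O6-H10 at 0.99 Å at the path's product end. Toward O10 the transition state shows a bond order of 0.57 for H10-O10 in the transition state. The reactant has H10-O10 at 0.98 Å in the path's first minimum. The computed saddle point has an H10-O10 distance of 1.09 Å at the transition state. The guess of 1.20 Å for H10-O10 turned out 0.11 Å too long. The potential was fitted to ωB97M-V with def2-TZVPD. The energy of the saddle point was lowered by three tenths of a kcal/mol, a shift fitted to DFT on related steps.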